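Here is the step on the board, and you read it from left to right: `O=[C:5]1[C@@H:4]2[C@@H](c3ccsc3)C[C@@H:6]([CH:9]=[CH:2]2)[O:8]1>>O=[C:5]=[O:8].c1cc([C@H]2C[CH:6]=[CH:9][CH:2]=[CH:4]2)cs1`. The step drawn here, read from left to right, is a retro-Diels-Alder loss of carbon dioxide from the bicyclic adduct of a 2-pyrone and an alkene. What sits on the reacting atoms of `O=[C:5]1[O:8][C@@H:6]2[CH:9]=[CH:2][C@H:4]1[C@@H](c1ccsc1)C2`? You find C4 at one bridgehead: it bears one hydrogen and is bonded to the carbonyl carbon C5, to the alkene carbon C2 and to the ring carbon that carries the thienyl group. At the other bridgehead stands C6, which bears one hydrogen and is bonded to the lactone oxygen O8, to the alkene carbon C9 and to a methylene group. Three bridges join C4 and C6: C5 with O8, C2 with C9, and the thienyl-bearing carbon with that methylene. Which bonds must change? C4-C5 breaks and C6-O8 breaks. C5 and O8 leave as carbon dioxide, and O8-C5 rises to a double bond. What is new in the six-membered ring of `[CH:9]1=[CH:6]C[C@H](c2ccsc2)[CH:4]=[CH:2]1`? C4-C2 rises to a double bond, C9-C6 rises to a double bond, and C2-C9 drops to a single bond. C4 and C6 are now alkene carbons, each bearing one hydrogen. Counted from the reactant at its lowest located minimum: electronic energies, gas phase, geometries from B3LYP-D3(BJ)/def2-SVP throughout. This step's barrier is 31.5 kcal/mol at B3LYP-D3(BJ)/def2-SVP and 28.9 kcal/mol at B3LYP-D3(BJ)/def2-TZVP: it moves by -2.6 kcal/mol. The class's own record, 244 steps computed alike: a median move of -2.4 kcal/mol, eight of ten from -3.0 kcal/mol to -1.9 kcal/mol: this step lies inside that span. Take the barrier at B3LYP-D3(BJ)/def2-SVP of a next step computed alike and add the median of its class; the barrier at B3LYP-D3(BJ)/def2-TZVP should lie within 0.6 kcal/mol of that: the sum lay that near in eight of ten or more of the steps counted. If nothing is added, this step's barrier at B3LYP-D3(BJ)/def2-SVP is 2.6 kcal/mol off the one at B3LYP-D3(BJ)/def2-TZVP; the class's median added gives a sum of 29.1 kcal/mol, 0.2 kcal/mol away: within the allowance. This step does not belong to the 244 steps counted. This step's barrier is better taken from ωB97M-V/def2-TZVP, which on the same geometries gives 38.3 kcal/mol.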